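Student: In `C[CH2:3][NH:2][CH:7](O)[N:6]=O>>[H]/[N:2]=[CH:7]\O.C[CH2:3][N:6]=O`, what has to happen to the bonds, and what does it cost?

Tutor: Look at the drawing of the reactant, `C[CH2:3][NH:2][CH:7](O)[N:6]=O`. The amine nitrogen N2 carries one hydrogen, the ethyl group through C3, and the carbon C7. That carbon C7 bears a hydrogen, a hydroxyl group and the nitroso nitrogen N6, which is double bonded to oxygen. On the product side stand two molecules, `[H]/[N:2]=[CH:7]\O` and `C[CH2:3][N:6]=O`.

Set the drawings side by side. C3-N2 breaks. C7-N6 breaks. C3-N6 forms, a new bond that puts the ethyl group on the nitroso nitrogen. C7-N2 rises to a double bond, with the hydroxyl group still on C7. The four reacting atoms N2, C7, N6 and C3 make a ring of four atoms at the saddle point.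

What would one expect from the structures alone? The forecaster reasoned that a saturated carbon has only one orbital lobe to share between the bond it gives up and the bond it makes, so both partial bonds should be long and weak. The forecaster thought that the hydroxyl group would help somewhat by pushing electron density toward the new imine, but that nothing would stabilise the bridging carbon. It therefore expected a high barrier. On geometry, the forecaster pictured C3 between the two nitrogens and somewhat closer to N2. The forecaster argued that the nitroso nitrogen should be the weaker nucleophile of the two nitrogens, so the breaking bond was expected to have changed further than the forming one.

Now the saddle point itself. The calculation gives lengths of 2.32 Å for C3-N6 and 2.22 Å for C3-N2 and 1.87 Å for C7-N6 at the transition state. For the new bond to the ethyl carbon, the forecast of 2.15 Å for C3-N6 came out 0.17 Å too short. For the bond to the amine nitrogen, the forecast of 2.05 Å for C3-N2 came out 0.17 Å too short.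

Lengths alone do not say how far a bond has changed, and for that we turn to bond orders: the charges are IAO charges and the bond orders are of Wiberg's kind, in the IAO basis, at B3LYP-D3(BJ)/def2-SVP on the data set's geometries. On how far each bond of C3 has come: C3-N6 has made 34% of its change in bond order at the transition state, and C3-N2 has made 60% of its change in bond order. On which of them is further along: the blind forecast that C3-N2 would be further along than C3-N6 at the transition state holds: at the transition state, C3-N6 is less advanced than C3-N2. For the remaining breaking bond, C7-N6 has made 47% of its change in bond order at the transition state. The bond that becomes the imine shows a C7-N2 bond order of 1.32. For the ring as a whole, on average the three forming and breaking bonds stand at 47% of their change in bond order, and the transition state is central.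

Only now the energies, and a word on conventions: the level is B3LYP-D3/TZVP in the gas phase and the energies are given in electronic energy, unless something else is named; a barrier is counted from the reactant as the data set optimised it on its own. The energies are the RGD1 data set's own, at B3LYP-D3/TZVP; the set assigned the saddle point to this reaction with a trained classifier and reports no path followed from it at a DFT level; bond orders and charges are ours, at B3LYP-D3(BJ)/def2-SVP on the data set's geometries. The calculation gives a 57.9 kcal/mol barrier in electronic energy at B3LYP-D3/TZVP in the gas phase (above the reactant as the data set optimised it on its own). Against that number, the blind forecast of 48.0 kcal/mol for the barrier in electronic energy at B3LYP-D3/TZVP in the gas phase (above the reactant as the data set optimised it on its own) came out 9.9 kcal/mol too low. Comparing the two sides, the calculation gives a reaction energy of 5.8 kcal/mol in electronic energy at B3LYP-D3/TZVP in the gas phase (between the molecules of the two sides, each as the data set optimised it on its own). For the way back, from the two products to the hemiaminal, it gives a 52.1 kcal/mol reverse barrier in electronic energy at B3LYP-D3/TZVP in the gas phase (above the separate products, each as the data set optimised it on its own).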